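How high is the barrier of the step `C[Si](C)(C)O[C:4]1=[CH:6]C[CH:8]=[CH:3]1.N#C[C:9]#[CH:7]>>C[Si](C)(C)O[C:4]1=[CH:3][C@@H:8]2C[C@H:6]1[C:9](C#N)=[CH:7]2`, and which kind of energy and which starting point does that number belong to?

A trimethylsilyloxy group sits on C4, right next to the ring carbon C6. The ring double bonds are C4-C6 and C3-C8, and a methylene group links C6 to C8. On the alkyne, a cyano group sits on C9, and C7 carries a hydrogen. As drawn, from left to right, this step is a Diels-Alder reaction with an alkyne as the dienophile. Two bonds form, C6-C9 and C8-C7. C4-C6 and C3-C8 drop to single bonds, C4-C3 rises to a double bond, and C9-C7 drops to a double bond.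

The forecaster reasoned that the ring keeps the diene locked for reaction and that the cyano group makes the alkyne a good partner. Alkynes were thought to react somewhat less readily than alkenes, but the silyloxy donor should help. The forecaster reasoned that two new carbon-carbon sigma bonds at the expense of two pi bonds should make the step strongly exothermic. It reasoned that the alkyne pi bond should be weaker and, mistakenly, that the product alkene should gain conjugation with the cyano group, though that conjugation is already present in the starting alkyne. The bicyclic framework should give back part of this.

For the numbers, unless the sentence names something else, read every energy as electronic energy at ωB97M-V/def2-TZVP on geometries from B3LYP-D3(BJ)/def2-SVP in the gas phase and every barrier as measured from the separated molecules. The calculation gives a barrier of 15.3 kcal/mol at ωB97M-V/def2-TZVP//B3LYP-D3(BJ)/def2-SVP in the gas phase, in electronic energy, above the separated molecules. The blind forecast of 14.0 kcal/mol for the barrier in electronic energy above the separated molecules at ωB97M-V/def2-TZVP//B3LYP-D3(BJ)/def2-SVP in the gas phase came out 1.3 kcal/mol too low, which counts as a hit.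

Zero-point energy is the vibrational energy that a molecule keeps even in its lowest state. With that term the step has a barrier of 16.6 kcal/mol at ωB97M-V/def2-TZVP//B3LYP-D3(BJ)/def2-SVP in the gas phase, in electronic energy with zero-point energy, above the separated molecules. Enthalpy brings a barrier of 15.8 kcal/mol at ωB97M-V/def2-TZVP//B3LYP-D3(BJ)/def2-SVP in the gas phase, in enthalpy, above the separated molecules. Free energy comes next, with a barrier of 27.9 kcal/mol at ωB97M-V/def2-TZVP//B3LYP-D3(BJ)/def2-SVP in the gas phase, in free energy (harmonic, 1 atm), above the separated molecules. The treatment of the low modes leads to a barrier of 28.4 kcal/mol at ωB97M-V/def2-TZVP//B3LYP-D3(BJ)/def2-SVP in the gas phase, in free energy (low modes after Grimme, 1 atm), above the separated molecules. The change of standard state leaves a barrier of 26.0 kcal/mol at ωB97M-V/def2-TZVP//B3LYP-D3(BJ)/def2-SVP in the gas phase, in free energy (harmonic, 1 M), above the separated molecules. With both changes the climb stands at a barrier of 26.5 kcal/mol at ωB97M-V/def2-TZVP//B3LYP-D3(BJ)/def2-SVP in the gas phase, in free energy (low modes after Grimme, 1 M), above the separated molecules.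

All of these start from the separated molecules. The other starting point is the complex of the two partners, the minimum at the reactant end of the path. From that minimum the calculation finds a barrier of 19.7 kcal/mol at ωB97M-V/def2-TZVP//B3LYP-D3(BJ)/def2-SVP in the gas phase, in electronic energy, above the complex of the two partners. In free energy the same climb comes to a barrier of 22.6 kcal/mol at ωB97M-V/def2-TZVP//B3LYP-D3(BJ)/def2-SVP in the gas phase, in free energy (harmonic, 1 M), above the complex of the two partners. The two zeros can also be set against each other directly. Counted from the complex of the two partners the barrier in electronic energy at B3LYP-D3(BJ)/def2-SVP in the gas phase is 6.1 kcal/mol higher than counted from the separated molecules. Keep basis-set superposition in mind: with a double-zeta basis, partners that sit close use each other's basis functions, so the complex and the saddle point both come out a few kcal/mol too low relative to the separated molecules.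

The step ends in the bicyclic product `C[Si](C)(C)OC1=C[C@H]2C=C(C#N)[C@@H]1C2`. The whole step has a -41.2 kcal/mol reaction energy at ωB97M-V/def2-TZVP//B3LYP-D3(BJ)/def2-SVP in the gas phase, in electronic energy, between the separate, relaxed molecules of the two sides. As for the energy of the whole step, the blind forecast of -40.0 kcal/mol for the reaction energy in electronic energy between the separate, relaxed molecules of the two sides at ωB97M-V/def2-TZVP//B3LYP-D3(BJ)/def2-SVP in the gas phase came out 1.2 kcal/mol too high, which counts as a hit. The path has a -35.5 kcal/mol reaction energy at ωB97M-V/def2-TZVP//B3LYP-D3(BJ)/def2-SVP in the gas phase, in electronic energy, between the minima at the two ends of the path. The same path also has a -33.1 kcal/mol reaction energy at B3LYP-D3(BJ)/def2-SVP in the gas phase, in electronic energy, between the minima at the two ends of the path.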